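In `n1(ccnc1)[C@@H](c1ccc(cc1)C)[c:9]1[cH:3]n(-c2ccc(F)cc2)cc1.[CH3:7]>>C1N([C@H:3]([C:9](C=1)[C@@H](n1cncc1)c1ccc(cc1)C)[CH3:7])c1ccc(cc1)F`, C3 is a ring carbon carrying one hydrogen. Its neighbours are the ring nitrogen, which bears a fluorophenyl group, and C9. C9 carries a side carbon that holds one hydrogen, an imidazole ring and a methyl-substituted phenyl ring. C7 is the carbon of the methyl radical, and its only substituents are three hydrogens.

The change drawn is an attack of a small carbon radical at a carbon of a five-membered aromatic ring.

Which bonds change? C3-C7 forms, and no drawn bond breaks. C9-C3 drops to a single bond. In the product C3 carries both the methyl group and its hydrogen, and C9 has three bonds and the unpaired electron.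

How close do C3 and C7 come at the saddle point, and how long is the ring bond C9-C3 there? The computed geometry has C3-C7 measuring 2.23 Å in the transition state, beside C9-C3 at 1.40 Å at the transition state.

What do these lengths stand against? For comparison, the new bond has C3-C7 measuring 1.53 Å at the path's end, where the ring bond shows C9-C3 at 1.51 Å at the path's product end. The same ring bond has C9-C3 at 1.37 Å at the path's start.

How high is the barrier to reaching that geometry? For the energies, values are gas-phase electronic energy, measured from the separated molecules. OrbMol v2 (a neural network potential) provided both geometries and energies. The addition of the methyl radical has a barrier that comes to 7.7 kcal/mol. A single initial conformer underlies the barrier.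

Where does the step come out? The balance of the step is a reaction energy of -24.2 kcal/mol between the isolated, relaxed molecules of both sides. The potential approximates ωB97M-V in def2-TZVPD. One shift fitted to DFT on like steps raised the energy of the separated reactants by four tenths of a kcal/mol.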